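`C[CH2:7][C:8](O)(C[C:6](O)=[O:2])[NH2:3]`

Begin with the ring in which the bonds change: at the saddle point, six reacting atoms form it, namely C7, C6, O2, H3, N3 and C8. Here is the reaction as drawn: `C[CH2:7][C:8](O)(C[C:6](O)=[O:2])[NH2:3]>>[H]/[N:3]=[C:8](\O)C[C:6](O)([OH:2])[CH2:7]C`. In this step a carbon-carbon bond forms, a hydrogen-oxygen bond forms, a carbon-carbon bond breaks, a hydrogen-nitrogen bond breaks, a carbon-nitrogen single bond becomes a double bond and a carbon-oxygen double bond becomes a single bond; the steps of its class, steps that start from one molecule, taken from a public data set and computed anew, all share this pattern of bonds between the same elements. Of a structure only the changing bonds, and which of them have an atom in common, decide on membership; 10 non-hydrogen atoms is the largest member's size. What are you looking at on the left? It is a single open-chain molecule. C8 carries four groups: a hydroxyl group, an amino group through N3, an ethyl group through its methylene carbon C7, and an unlabelled methylene carbon that joins it to C6. C6 is the carbon of a carboxylic acid group, with a hydroxyl group and the carbonyl oxygen O2. N3 bears two hydrogens, and one of them is H3. Which bonds change at carbon? C8-C7 breaks and C7-C6 forms, and this places the ethyl group on C6. Which change at hydrogen? N3-H3 breaks and O2-H3 forms. Now take the two remaining bonds. C8-N3 rises to a double bond, and C6-O2 drops to a single bond. What is new in the molecule on the right? C6 now bears the ethyl group and two hydroxyl groups, one of them made of O2 and H3, while C8 has a double bond to N3, which bears a single hydrogen. Measured from the minimum at the reactant end of the path, the two barriers share one level, B3LYP-D3(BJ)/def2-SVP, which also gave geometries and harmonic frequencies; the gas counts as ideal, 1 atm, 298.15 K; in this class one molecule passes through the saddle point. To reach a free energy of activation the electronic barrier is corrected for zero-point energy, for thermal enthalpy and, through minus the temperature times its change, for entropy. For this step the calculation gives 71.6 kcal/mol in electronic energy and 69.6 kcal/mol in free energy: its correction is -2.0 kcal/mol. 53 steps counted for the class: a median correction of -2.5 kcal/mol, four in five between -3.8 kcal/mol and -1.2 kcal/mol; this step's correction lies inside that range. The rule to carry over: electronic barrier less 2.5 kcal/mol gives the barrier in free energy, within 1.3 kcal/mol for at least four in five counted steps. Applied here the rule yields 69.1 kcal/mol, the calculation 69.6 kcal/mol; that leaves 0.5 kcal/mol, which is inside the margin. With the geometries unchanged, a better level, ωB97M-V/def2-TZVP, gives this step an electronic barrier of 78.7 kcal/mol.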